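The pentafluorophenyl member: `C[C:5](=[CH2:1])[C-:3](c1c(F)c(F)c(F)c(F)c1F)[N+:4](C)=[CH2:2]>>C[C:5]1=[C:3](c2c(F)c(F)c(F)c(F)c2F)[N:4](C)[CH2:2][CH2:1]1`

The propyl member: `CCC[C-:3]([C:5](C)=[CH2:1])[N+:4](C)=[CH2:2]>>CCC[C:3]1=[C:5](C)[CH2:1][CH2:2][N:4]1C`

Taken from left to right as drawn, each of the two reactions is a 1,5-electrocyclisation of a C-vinyl azomethine ylide.

Both members share one chain of five reacting atoms: C1, C5, C3, N4, C2, in that order, with C1 and C2 as its two methylene ends. On the left-hand side of each reaction the chain is open. C1 is doubly bonded to C5, and C2 is doubly bonded to N4; C3 carries a formal negative charge and N4 a formal positive one. C5 bears a methyl group, and so does N4. On the right-hand side stands a five-membered ring made of those five atoms, with no formal charges left. The bond changes are identical in both reactions. The new bond is C2-C1, which joins the two ends of the chain and closes the ring. C5-C1 drops to a single bond, N4-C2 drops to a single bond, and C3-C5 rises to a double bond. The one group that is changed sits on C3: in the pentafluorophenyl member it is a pentafluorophenyl ring, bound through a ring carbon, and in the propyl member an unbranched propyl chain, bound through its end carbon. On each side that group stands directly on C3, an atom whose bonds change, which lies between C5 and N4 on the left and is a ring atom on the right. C3 is two bonds from C1 and two bonds from C2 on both sides.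

The reaction energies compared are electronic ones, for the gas phase; lower means further towards the negative; at 1.0 kcal/mol or less apart, two reaction energies are too close to call; the four numbers rest on the structures optimised at B3LYP-D3(BJ)/def2-SVP; a reaction energy is, for both members, the difference between the reactant and the product, each at its lowest located minimum, left-hand side subtracted from right-hand side. At B3LYP/def2-SVP, -41.9 kcal/mol is computed as the reaction energy of the pentafluorophenyl member, -45.5 kcal/mol as that of the propyl member; the propyl member's reaction energy is the lower of the two, by 3.6 kcal/mol. For the reaction energy at B3LYP-D3(BJ)/def2-SVP the calculation returns -40.9 kcal/mol for the pentafluorophenyl member and -45.6 kcal/mol for the propyl member, so that the propyl member lies 4.7 kcal/mol lower. On paper, the propyl member's reaction forwards and the pentafluorophenyl member's backwards add up to an exchange, whose energy is the propyl member's reaction energy less the pentafluorophenyl member's. Putting B3LYP-D3(BJ)/def2-SVP in place of B3LYP/def2-SVP shifts the pentafluorophenyl member's reaction energy by +1.0 kcal/mol and the propyl member's by -0.1 kcal/mol; the difference between the two changes by 1.1 kcal/mol, from -3.6 kcal/mol to -4.7 kcal/mol. From 112 reactions of this class 154 pairs were formed and counted: the median sizes are 0.6 kcal/mol for the shift of a reaction energy and 0.2 kcal/mol for the change of a difference; in eight pairs out of ten the change stays at 0.8 kcal/mol or less; ranking is possible at B3LYP/def2-SVP for 129 pairs: at B3LYP-D3(BJ)/def2-SVP the ranking comes out the same in 126, opposite in none, too close to call in 3; this pair was itself counted for the class. If a pair is a new one of this class, carry the difference at B3LYP/def2-SVP over unchanged; eight times out of ten the difference at B3LYP-D3(BJ)/def2-SVP lies within 0.8 kcal/mol of that; the ranking is kept in 126 of 129 ranked pairs; single reaction energies are shifted at least twice as much, 0.6 kcal/mol against 0.2 kcal/mol in the median; agreement between the two settings is counted; the accuracy of either level is a separate matter. The rule, applied to this pair, misses by 1.1 kcal/mol, outside the 0.8 kcal/mol allowed; and the propyl member keeps the lower reaction energy from B3LYP/def2-SVP to B3LYP-D3(BJ)/def2-SVP.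

How often such an estimate holds was counted on some computed cases of the class; for further cases it may hold less often.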